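What happens to the bonds when this bicyclic adduct gives up carbon dioxide, and how firm is its computed barrier?

Start with the drawing, which sets the reactant beside its two products: `COC(=O)[C@:3]12[C@@H](c3nccs3)C[C@H:2]([CH:8]=[CH:9]1)[O:4][C:1]2=O>>COC(=O)[C:3]1=[CH:9][CH:8]=[CH:2]C[C@@H]1c1nccs1.O=[C:1]=[O:4]`.

As drawn, from left to right, this step is a retro-Diels-Alder loss of carbon dioxide from the bicyclic adduct of a 2-pyrone and an alkene.

C3 carries a methyl ester group and is bonded to three further carbons: the lactone carbonyl carbon C1, the alkene carbon C9, and a ring carbon with one hydrogen that bears a thiazole ring, joined through the thiazole carbon between nitrogen and sulfur. C2, at the other bridgehead, carries one hydrogen and is bonded to the ring oxygen O4, the alkene carbon C8 and a methylene carbon. Three bridges of two atoms each link C3 and C2: C1 and O4, which complete the lactone; C9 and C8, joined by a double bond; and the thiazole-bearing carbon with the methylene carbon.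

Two bonds break, C3-C1 and C2-O4, and the lactone bridge becomes carbon dioxide. O4-C1 rises to a double bond, beside the carbonyl that C1 already has. C3-C9 rises to a double bond, C8-C2 rises to a double bond, and C9-C8 drops to a single bond. The ring product is a cyclohexadiene, with six ring atoms and C9-C8 linking its two double bonds.

Every barrier is taken from the reactant at its lowest located minimum; the geometries are those optimised in the gas phase, and a solvent model enters by single-point energies on them; the level is B3LYP-D3(BJ)/def2-SVP throughout, and the kind of energy is electronic.

The barrier of this step is 30.1 kcal/mol in the gas phase, 29.6 kcal/mol in a conductor-like polarizable continuum model of toluene: a change of -0.5 kcal/mol.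

Looking at all 400 counted steps of this class, the shifts centre on a median of -0.9 kcal/mol, with eight of ten inside -1.2 kcal/mol to -0.3 kcal/mol; this step is one of the counted; it lies within that span.

Turning to a further step of this class, the estimate of the barrier in the conductor-like model of toluene is the value in the gas phase less 0.9 kcal/mol; that estimate has a margin of 0.6 kcal/mol, the span's greatest distance from the median; the margin takes up the spread of the shift: how near a continuum model comes to a real solvent is another matter; with 0.6 kcal/mol of margin on 0.9 kcal/mol, eight cases of ten share the sign of the shift, while its size runs from -1.2 kcal/mol to -0.3 kcal/mol.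

On the present step 30.1 kcal/mol less 0.9 kcal/mol comes out at 29.2 kcal/mol; computed in the conductor-like model of toluene, the barrier is 29.6 kcal/mol, and that leaves 0.4 kcal/mol, inside the margin; the barrier in the gas phase, left as it is, lies 0.5 kcal/mol from the value computed in the conductor-like model of toluene.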